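The groups on and next to the reacting atoms can be read straight off the drawing: `C[N+:3]([CH-:6][C:9](CC#N)=[CH2:4])=[CH2:2]>>C[N:3]1[CH:6]=[C:9](CC#N)[CH2:4][CH2:2]1`. As drawn, from left to right, this step is a 1,5-electrocyclisation of a C-vinyl azomethine ylide.

On the left stands an open chain of five labelled atoms, running C2, N3, C6, C9, C4. C2 is a bare methylene end, double-bonded to N3. N3 carries the formal plus charge and, as its one outside group, a methyl group. C6 carries the formal minus charge and a single hydrogen, and it stands between N3 and C9. C9 is the branch point of the chain: it bears a cyanomethyl group, which is a methylene linked to a cyano group, and it is double-bonded to C4. C4 is a second bare methylene end. The carbon of the cyano group stands two bonds away from C9. The two formal charges cancel, so the molecule as drawn is neutral overall.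

C2 and C4 are the two ends of the chain, with N3, C6 and C9 between them. Neither end bears any group beyond its hydrogens. The groups next to them are the methyl group on N3, beside C2, and the cyanomethyl group on C9, beside C4.

On the right the same atoms appear in a ring. The two methylene ends have met: C2-C4 forms, and it is the one new bond of the step, so a five-membered ring closes through N3, C6, C9, C4 and C2. Three further bonds change their drawn order. N3-C2 drops to a single bond. C9-C4 drops to a single bond. C6-C9 rises to a double bond. Nothing is drawn as breaking: every atom of the chain stays joined to its neighbours.

In the product both formal charges are gone. N3 is a neutral ring nitrogen that keeps its methyl group. C6 keeps its hydrogen and forms the ring's one double bond with C9, and C9 keeps the cyanomethyl group. C2 and C4 are now neighbouring methylene groups of the ring. The methyl group and the cyanomethyl group pass through the step with their own bonds unchanged as drawn.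

At B3LYP-D3(BJ)/def2-SVP in the gas phase: electronic energies, counted from the minimum at the reactant end of the path; a bond's progress is the share made of its change in Wiberg bond order between the path's two ends. This step's barrier is 11.5 kcal/mol and its reaction energy -38.6 kcal/mol. At the saddle point C2-C4 measures 2.47 Å (bond order 0.44). The forming bond has come 32% of its way at the saddle point; the 95 steps of its class computed alike show a median of 31%, eight of ten between 30% and 33%: this step lies at the upper edge of that span, within a point of its end. Halved at the median of their reaction energies, -40.9 kcal/mol, these steps show a median of 31% at the saddle points of the more downhill half and of 32% in the other half: within a point of each other: in this class the two halves do not part; this step is of the less downhill half. The 154 classes computed alike, cut in three by their median reaction energies: in the most downhill third (-108.0 kcal/mol to -35.0 kcal/mol) the classes' saddle points lie at a median of 26%, in the middle third at 39%, in the third at the uphill end (-10.0 kcal/mol to +38.3 kcal/mol) at 51%; this step's class, at -40.9 kcal/mol, is of the first third; for related steps textbooks know this direction, the more downhill the earlier the saddle point, as the Hammond postulate. In this step's class the bonds have come within 2 points of the class's median in eight of ten or more of the steps: so much to allow for on a next step of the class.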